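For the step `C/C(Br)=[C:4]1\[CH2:3][C:2](=O)[O:1]1>>CC(Br)=[C:4]=[O:1].O=[C:2]=[CH2:3]`, which bonds change between the labelled atoms, and what barrier does the calculation give for it?

C4 bears a double bond to a carbon outside the ring, and that carbon holds a bromine atom and a methyl group. Next to C4 stands C3, a methylene group whose two other bonds go to hydrogen and whose ring neighbours are C4 and C2. C2 is the carbonyl carbon of the lactone and bears an unlabelled, doubly bonded oxygen. O1 is the ring oxygen, an ester oxygen bonded to C2 and to the alkene carbon C4. The reactant `C/C(Br)=C1\CC(=O)O1` holds one ring, and that ring has four atoms.

As drawn, from left to right, this step is a [2+2] cycloreversion of a 4-alkylidene beta-lactone to two ketenes.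

All four bonds of the ring change, and the ring is cut across two opposite bonds. C3-C4 breaks. C2-O1 breaks. No bond forms between atoms that were apart in the reactant, as the two remaining ring bonds change in order alone. C3-C2 rises to a double bond. O1-C4 rises to a double bond. C2 now bears two double bonds, one to C3 and one to its carbonyl oxygen, and C3 is the methylene end of the ketene `C=C=O`. C4 now bears two double bonds as well, one to O1 and one to the carbon with the bromine atom and the methyl group, in the ketene `CC(Br)=C=O`.

Gas phase, electronic energies, barriers from the reactant at its lowest located minimum; the geometries come from B3LYP-D3(BJ)/def2-SVP. Between B3LYP-D3(BJ)/def2-SVP and B3LYP-D3(BJ)/def2-TZVP this step's barrier moves by -4.3 kcal/mol: from 49.2 kcal/mol to 44.9 kcal/mol. For that change the class's median is -4.1 kcal/mol over 55 steps computed alike; eight of ten lie between -4.4 kcal/mol and -3.4 kcal/mol; this step lies inside that span. What to allow for on a next step of this class computed alike: 0.7 kcal/mol around the barrier at B3LYP-D3(BJ)/def2-SVP with the class's median added, as in eight of ten or more of these steps. On this step itself 49.2 kcal/mol with the median added gives 45.1 kcal/mol, 0.2 kcal/mol from the 44.9 kcal/mol at B3LYP-D3(BJ)/def2-TZVP: within that allowance; with nothing added the two barriers lie 4.3 kcal/mol apart; this step is one of the 55 steps counted.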